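Start with what you can read off the drawing, `C[C:8]1=[CH:3][C:2](=O)[C@:9]1(C)C(F)(F)F>>C/[C:8]([CH:3]=[C:2]=O)=[C:9](/C)C(F)(F)F`: C8 carries a methyl group, C3 carries one hydrogen, C2 carries a carbonyl oxygen, and C9 carries a methyl group and a trifluoromethyl group. As drawn, from left to right, this step is an electrocyclic ring opening of a cyclobutenone to a vinylketene.

What is the reactant, then? It is a four-membered ring of the carbons C8, C3, C2 and C9. Inside that ring, C8 and C3 share the one carbon-carbon double bond, C2 is the carbonyl carbon, and C9 is the saturated carbon that joins C2 to C8. What does C9 have around it? It has four different neighbours: C2, C8, the methyl carbon and the trifluoromethyl carbon, and the drawing gives its configuration. The trifluoromethyl group therefore stands on the ring atom bonded directly to the carbonyl carbon, and the methyl group on C8 stands on the other ring neighbour of C9.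

Which bond is lost? C2-C9 breaks. Does any new bond form between atoms that were apart? No, every other change is a change of order along the chain that remains. C2-C3 rises to a double bond. C8-C9 rises to a double bond. C3-C8 drops to a single bond. And the carbon-oxygen double bond? It is drawn the same on both sides.

What is new in the product? It has no ring: C2 now bears two double bonds, one to C3 and one to oxygen, and C9 is now an alkene carbon with its methyl and trifluoromethyl groups, its double bond drawn with a defined geometry.

Both barriers count from the reactant at its lowest located minimum, at B3LYP-D3(BJ)/def2-SVP, with geometries and harmonic frequencies of that level, as an ideal gas at 298.15 K and 1 atm; in this class one molecule passes through the saddle point. A Gibbs free energy of activation adds to the electronic barrier the changes in zero-point energy, thermal enthalpy and, times minus the temperature, entropy. This reaction's barrier: 28.5 kcal/mol in electronic energy, 26.3 kcal/mol in free energy; the correction is -2.2 kcal/mol. By itself the entropy term is -0.6 kcal/mol: on one molecule's way to the saddle point, translation and nearly all rotation stay as they were. Over 606 counted reactions of the class: a median of -1.8 kcal/mol, -2.4 kcal/mol to -1.3 kcal/mol for four in five; here it lies inside that range. For a further reaction of the class: its electronic barrier less 1.8 kcal/mol, margin 0.6 kcal/mol: enough in at least four of five counted reactions. For this reaction the median correction gives 26.7 kcal/mol, the computed barrier 26.3 kcal/mol: a gap of 0.4 kcal/mol, inside the margin.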